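The forecaster thought first of an acyl group that would shift from oxygen to carbon inside one molecule. What can be read off the drawing before any such reasoning? The reactant is `N[C:6]([O:1][C:7](=O)O)=[C:2](O)O` and the product is `N[C:6](=[O:1])[C:2](O)(O)[C:7](=O)O`. Between the two pictures C7-O1 breaks and C2-C7 forms. C2-C6 drops to a single bond, and C6-O1 rises to a double bond. The four atoms O1, C6, C2 and C7 make up the ring of the transition state.

What would decide the height of the barrier? The forecaster reasoned that the amino group on C6 and the two hydroxyl groups on C2 should make C2 the nucleophilic end, but it was mistaken about the hydroxyl groups, which as π donors enrich the far carbon, C6, and so oppose the amino group. It reasoned that C7 should be strongly electrophilic, since that carbon carries oxygen atoms all round. The forecaster argued that a four-centre shift would align its orbitals poorly, so the barrier should be large. It thought that the push and pull of the substituents should soften that barrier somewhat.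

What of the geometry? The forecaster expected the forming bond to be long at the transition state. It expected the breaking bond to be stretched beyond an ordinary ester bond of its kind without being broken. The forecaster pictured both bonds as partly changed in a roughly symmetric ring, and it guessed a central transition state.

Now to what has to be known, beginning with the two distances in the ring. The calculation gives C7-O1 at 1.66 Å and C2-C7 at 2.19 Å at the transition state. A distance alone does not say how much of a bond is there, and a convention is needed for that: bond orders are Wiberg bond orders in the IAO basis and charges are IAO charges, at B3LYP-D3(BJ)/def2-SVP on the data set's geometries. For the breaking bond the calculation gives a C7-O1 bond order of 0.56 at the transition state, and for the forming bond a C2-C7 bond order of 0.30. The other two ring bonds show a C2-C6 bond order of 1.17 and a C6-O1 bond order of 1.22. How is the charge spread over the reacting atoms? The calculation finds a charge of 0.59 e on C7, a charge of 0.11 e on C2 and a charge of -0.42 e on O1. On how much of each change is made: C7-O1 has made 44% of its change in bond order, and C2-C7 has made 33% of its change in bond order. For the pair as a whole, on average the two forming and breaking bonds stand at 39% of their change in bond order.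

How high is the saddle point, and what kind of energy is meant? On the convention: unless something else is named, an energy here is an electronic energy at B3LYP-D3/TZVP in the gas phase, and a barrier is counted from the reactant as the data set optimised it on its own. Bond orders and charges are ours, at B3LYP-D3(BJ)/def2-SVP on the geometries of the RGD1 data set; the energies are that set's own, at B3LYP-D3/TZVP; the set assigned the saddle point to this reaction with a trained classifier, and it reports no path followed from it at a DFT level. The data set lists this step in the opposite direction: the side told here as the reactant is the one that it lists as the product, and the barrier told here is counted from the data set's own energies of the saddle point and of that side. For the step as told here the calculation gives a 41.6 kcal/mol barrier in electronic energy at B3LYP-D3/TZVP in the gas phase (above the reactant as the data set optimised it on its own). Where does the product stand? The calculation gives a reaction energy in electronic energy at B3LYP-D3/TZVP in the gas phase (between the molecules of the two sides, each as the data set optimised it on its own) that comes to -27.4 kcal/mol. For the way back it gives a reverse barrier in electronic energy at B3LYP-D3/TZVP in the gas phase (above the product as the data set optimised it on its own) that comes to 69.0 kcal/mol.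

That leaves the four items to be checked one by one. On the barrier: the blind forecast of 38.0 kcal/mol for the barrier in electronic energy at B3LYP-D3/TZVP in the gas phase (above the reactant as the data set optimised it on its own) lies 3.6 kcal/mol under the calculated value. On the breaking bond: the blind forecast of 1.90 Å for C7-O1 at the transition state is 0.24 Å longer than the calculated value. On the forming bond: the forecast of 2.10 Å for C2-C7 is 0.09 Å shorter than the calculated value and counts as a hit. On the position of the saddle point: the blind forecast that the transition state would be central does not hold: the transition state is early.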